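`C[C:4](=[O:1])[N:3](C)[SiH2:2]C1CC1`

Si2-O1 is the bond to be made and Si2-N3 the bond to be broken in `C[C:4](=[O:1])[N:3](C)[SiH2:2]C1CC1>>C/[C:4]([O:1][SiH2:2]C1CC1)=[N:3]\C`. The step drawn here, read from left to right, is a 1,3-shift of a silyl group from nitrogen to oxygen. The reactant is an amide in which C4 carries a methyl group, a double bond to O1 and a single bond to N3. N3 has three partners: C4, a methyl group of its own and Si2. Besides N3, Si2 bears two hydrogens and a cyclopropyl group, which is joined to silicon through one ring carbon. The product is a silyl imidate, a neutral isomer of the neutral reactant. In it O1 bridges C4 and Si2, and N3 has two partners, C4 and its methyl group. N3-C4 rises to a double bond, and C4-O1 drops to a single bond. All energies are electronic energies in the gas phase; only the level of the energy changes: the geometries are those of B3LYP-D3(BJ)/def2-SVP; reaction energies are differences between the reactant and the product, each at its lowest located minimum. The reaction energy of this step is 5.7 kcal/mol at B3LYP-D3(BJ)/def2-SVP, 4.5 kcal/mol at ωB97M-V/def2-TZVP, a shift of -1.2 kcal/mol. Within the class, over 198 counted steps, the shift has a median of -1.7 kcal/mol, eight of ten from -2.9 kcal/mol to -1.3 kcal/mol; this step is among those counted and lies over that span. For a further step in this class, the reaction energy at ωB97M-V/def2-TZVP is estimated as the one at B3LYP-D3(BJ)/def2-SVP less 1.7 kcal/mol, with a margin of 1.2 kcal/mol, that span's farthest reach from its median; the margin is on the shift between the two levels alone, not on how accurate either level is. Applied to this step, the rule turns 5.7 kcal/mol into 4.0 kcal/mol (less 1.7 kcal/mol), against 4.5 kcal/mol at ωB97M-V/def2-TZVP; the difference, 0.5 kcal/mol, is inside the margin; since the margin is the span's longer side, a step beyond the end nearer the median can still lie inside it.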